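Only one group separates `CO[C@H:2]1[C:4](=O)[CH:6]=[C:8]1C` from `C[C:8]1=[CH:6][C:4](=O)[C@@H:2]1c1ccco1`: a methoxy group in the first, a 2-furyl group in the second. Everything else is shared: a four-membered ring holding a ketone carbon, an alkene and a methyl group on that alkene. The varied group stands on C2, directly on an atom that loses a bond. The step for the methoxy member is `CO[C@H:2]1[C:4](=O)[CH:6]=[C:8]1C>>CO/[CH:2]=[C:8](/C)[CH:6]=[C:4]=O`, and for the 2-furyl member it is `C[C:8]1=[CH:6][C:4](=O)[C@@H:2]1c1ccco1>>C/[C:8]([CH:6]=[C:4]=O)=[CH:2]/c1ccco1`. In each, C4-C2 breaks, C8-C2 rises to a double bond, C4-C6 rises to a double bond and C6-C8 drops to a single bond. The ring is gone at the end of the step, and an open chain ending in a ketene remains, with the varied group still on C2.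

What does the exchange of this one group do to the barrier of the opening? At the transition state, how far has the breaking bond gone in each member, and what charge sits on the atoms at its two ends? Where does each path end?

The level is ωB97M-V/def2-TZVP//B3LYP-D3(BJ)/def2-SVP in the gas phase and the energies are given in electronic energy, unless something else is named; a barrier is counted from the minimum at the reactant end of the path. For this ring opening, from the 2-furyl member to the methoxy member the barrier in electronic energy above the minimum at the reactant end of the path at ωB97M-V/def2-TZVP//B3LYP-D3(BJ)/def2-SVP in the gas phase goes up by 6.8 kcal/mol, from 29.6 kcal/mol to 36.4 kcal/mol.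

Now to the two saddle points, and to C4-C2, the bond whose end C2 carries the varied group. By bond order is meant the Wiberg bond order in the IAO basis, by charge the IAO charge, at B3LYP-D3(BJ)/def2-SVP. How much of its change in bond order has C4-C2 made in each member, and what charge does C4, the far end of that bond, carry? On both counts, the two members are about the same in the share of its change in bond order that C4-C2 has made and the charge on C4, all at the transition state. That leaves C2, the atom that bears the group itself. The charge on C2 at the transition state of the 2-furyl member, -0.25 e, is more negative than that at the transition state of the methoxy member, -0.05 e.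

The remaining question is where each opening ends, and it concerns the open chain of each member. The reaction energy in electronic energy between the minima at the two ends of the path at ωB97M-V/def2-TZVP//B3LYP-D3(BJ)/def2-SVP in the gas phase for the 2-furyl member, -1.3 kcal/mol, is higher than that for the methoxy member, -4.2 kcal/mol.

The reader can also set the barrier difference above beside the two barriers at the level of the geometries, with the same structures. The opening of `CO[C@H]1C(=O)C=C1C` has a barrier of 33.5 kcal/mol in electronic energy above the minimum at the reactant end of the path at B3LYP-D3(BJ)/def2-SVP in the gas phase for the methoxy member. The opening of `CC1=CC(=O)[C@@H]1c1ccco1` has a barrier of 25.6 kcal/mol in electronic energy above the minimum at the reactant end of the path at B3LYP-D3(BJ)/def2-SVP in the gas phase for the 2-furyl member.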